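`[CH2:6]=[N+:9]=[N-:3].O=[N+]([O-])/[CH:1]=[CH:4]/C1CC1>>O=[N+]([O-])[C@H:1]1[CH2:6][N:9]=[N:3][C@@H:4]1C1CC1`

`[CH2:6]=[N+:9]=[N-:3].CC(C)(C)/[CH:4]=[CH:1]/[N+](=O)[O-]>>CC(C)(C)[C@@H:4]1[N:3]=[N:9][CH2:6][C@H:1]1[N+](=O)[O-]`

The two reactions shown share their class: either one, taken from left to right as drawn, is a 1,3-dipolar cycloaddition of a diazo compound to an alkene.

The cyclopropyl member and the tert-butyl member have the same partner on the left-hand side: diazomethane, a chain of three atoms with C6 as its methylene end, N9 in the middle and N3 as its terminal nitrogen. The second partner in each is an alkene whose double bond joins C1 and C4, and C1 bears the nitro group. The right-hand side of each is one molecule, a five-membered ring of C1, C6, N9, N3 and C4. Two bonds form, C6-C1 and N3-C4, so the two ends of the chain are joined to the two alkene carbons. C6-N9 drops to a single bond, and C1-C4 drops to a single bond. The formal charges drawn on N9 and N3 on the left-hand side are gone on the right-hand side. The one group that is changed is the substituent on C4: a cyclopropyl group in the cyclopropyl member, a tert-butyl group in the tert-butyl member. On the left-hand side this group sits on an alkene carbon, an atom whose bonds change, next to the nitro-bearing C1. On the right-hand side it sits on the same atom, now a ring carbon bonded to N3.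

One definition serves both members: right-hand side less left-hand side, taken between the separate, relaxed molecules of the two sides; the same structures, those optimised at B3LYP-D3(BJ)/def2-SVP, are used at both levels; which member has the lower, that is the more negative, reaction energy is said only for differences above 1.0 kcal/mol; only the level changes; the reaction energies stay electronic and in the gas phase. At B3LYP/def2-SVP, -24.8 kcal/mol is computed as the reaction energy of the cyclopropyl member, -27.5 kcal/mol as that of the tert-butyl member; the difference comes to 2.7 kcal/mol, and the lower value belongs to the tert-butyl member. The reaction energies at B3LYP-D3(BJ)/def2-SVP are -31.2 kcal/mol (the cyclopropyl member) and -35.1 kcal/mol (the tert-butyl member): a difference of 3.9 kcal/mol, and the tert-butyl member lies lower. The difference, the tert-butyl member's reaction energy less the cyclopropyl member's, is what a formal exchange would cost or give: the tert-butyl member's reaction forwards together with the cyclopropyl member's backwards. The cyclopropyl member's reaction energy shifts by -6.4 kcal/mol between B3LYP/def2-SVP and B3LYP-D3(BJ)/def2-SVP; the tert-butyl member's shifts by -7.6 kcal/mol: the difference goes from -2.7 kcal/mol to -3.9 kcal/mol, a change of 1.2 kcal/mol. In this class, where 132 pairs of 150 reactions are counted, signs aside, the median is 6.6 kcal/mol for a reaction energy's shift and 0.5 kcal/mol for a difference's change, and 1.1 kcal/mol bounds the change in eight pairs out of ten; a lower member can be named at B3LYP/def2-SVP in 91 pairs: at B3LYP-D3(BJ)/def2-SVP the same member is lower in 80, the other in none, and the call is too close in 11; this pair is part of that count. Given a further pair from this class, take the difference as it stands at B3LYP/def2-SVP and use that value at B3LYP-D3(BJ)/def2-SVP: eight pairs out of ten stay within 1.1 kcal/mol; the lower member stays the lower in 80 of 91 pairs that can be ranked; the 0.5 kcal/mol of a difference compares with 6.6 kcal/mol for a reaction energy on its own: at least double; what is measured is the change of level, not the error of either level. In this pair the difference changes by 1.2 kcal/mol, outside the rule's 1.1 kcal/mol; at B3LYP/def2-SVP as at B3LYP-D3(BJ)/def2-SVP, the lower reaction energy belongs to the tert-butyl member.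

How often such an estimate holds was counted on some computed cases of the class; for further cases it may hold less often.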